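What does it take to cut ethene out of `CCC(=O)C#N` in a single step, and what does that cost? Everything needed for an answer has to be asked of the structures one item at a time.

The labelled reaction is `N#C[C:5](=O)[CH2:9][CH3:3]>>[CH2:3]=[CH2:9].N#C[CH:5]=O`. In the reactant, the carbonyl carbon C5 carries an oxygen, a cyano group and the methylene carbon C9; C9 is bonded to the methyl carbon C3, and H3 is one of the hydrogens on C3. In the products, the former H3 sits on C5, and C3 and C9 belong to ethene. So C5-H3 forms, C3-H3 breaks and C9-C5 breaks, while C9-C3 rises to a double bond. The reacting atoms C5, C9, C3 and H3 close a ring of four atoms at the saddle point.

What has to be known about that ring? To begin with, the distances. The calculation gives 1.25 Å for C5-H3 and 1.59 Å for C3-H3 and 1.81 Å for C9-C5 at the transition state.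

Distances alone leave open how much bonding remains in each contact, and a measure is needed for that: by bond order is meant the Wiberg bond order in the IAO basis, by charge the IAO charge, at B3LYP-D3(BJ)/def2-SVP on the data set's geometries. How much of the hydrogen's old bond remains beside the carbon-carbon bond that has to go? The calculation finds that the bond order of C3-H3 at the transition state, 0.26, is smaller than that of C9-C5, 0.57. What share of its own change has each of the two breaking bonds made? On this count C3-H3 stands at 73% of its change in bond order at the transition state, and C9-C5 stands at 42% of its change in bond order. Accordingly, at the transition state, C3-H3 is further along than C9-C5. And the new bond to the carbonyl carbon? Here C5-H3 stands at 64% of its change in bond order at the transition state. Has the ethene unit begun to show? The calculation gives C9-C3 with a bond order of 1.23.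

Does the saddle point lean toward one side? Over the whole ring, the three forming and breaking bonds have made 60% of their change in bond order on average, and the transition state is central.

Where does the charge sit in the four-membered ring? The calculation puts 0.12 e on H3 at the transition state and 0.25 e on C5, against -0.31 e on C9.

Now the cost, and a sceptic asks what kind of number is meant before reading one. By convention, what follows is electronic energy at B3LYP-D3/TZVP in the gas phase wherever nothing else is named, with each barrier counted from the reactant as the data set optimised it on its own. The RGD1 data set gives the energies, at B3LYP-D3/TZVP; ours, on the set's geometries, are the bond orders and charges, at B3LYP-D3(BJ)/def2-SVP; the set assigned the saddle point to this reaction with a trained classifier, and it reports no path followed from it at a DFT level.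

How high is the climb? The calculation gives a barrier of 84.9 kcal/mol in electronic energy at B3LYP-D3/TZVP in the gas phase (above the reactant as the data set optimised it on its own). How do the two sides compare? It gives a reaction energy of 33.9 kcal/mol in electronic energy at B3LYP-D3/TZVP in the gas phase (between the molecules of the two sides, each as the data set optimised it on its own). And what stands against the way back, ethene plus `N#CC=O` recombining? The calculation gives a 51.0 kcal/mol reverse barrier in electronic energy at B3LYP-D3/TZVP in the gas phase (above the separate products, each as the data set optimised it on its own).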